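What happens, bond by bond, in the step `CC(=O)N(C)[C:2](=[CH2:3])[CH2:4][S:9][C:7]#[N:1]>>CC(=O)N(C)[C:2]([CH2:3][N:1]=[C:7]=[S:9])=[CH2:4]`, and how high is the climb?

Let us start from the drawing. C2 carries a nitrogen that also bears a methyl group and an acetyl group. C2 is double-bonded to the methylene end C3 and single-bonded to the methylene C4. C4 holds S9, and S9 is bonded to C7, which is triple-bonded to N1. Six atoms therefore lie in the chain from N1 to C3. On the right of the arrow, N1 is bonded to C3, C7 stands between N1 and S9 with a double bond to each, and C2 is double-bonded to C4. So N1-C3 forms and S9-C4 breaks, while C2-C3 drops to a single bond and C4-C2 rises to a double bond.

The step drawn here, read from left to right, is a [3,3]-sigmatropic rearrangement of an allylic cyanate or thiocyanate to an isocyanate or isothiocyanate.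

The forecaster reasoned that the shift would pass one transition state and no intermediate, so the path should run in one stage. The forecaster argued that the nitrogen on C2 would stabilize positive charge on the allyl unit once the carbon-sulfur bond stretches, which is probably mistaken, since that charge sits mainly on the end carbons C3 and C4, not on the middle carbon that bears the nitrogen. The thiocyanate was thought to be a very good leaving group, with its charge spread over S9, C7 and N1. On the forecaster's premises, both effects should let S9-C4 break ahead of N1-C3, and the forecaster expected the forming bond to catch up afterward. The small cyano unit and the favoured product should keep the barrier down, and, on the same premises, those two effects should lower it further. The transition state would sit in the middle of the path, with the allyl unit roughly symmetric.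

Now let us walk along the path. Unless something else is named, barriers are counted from the minimum at the reactant end of the path and given in electronic energy, in the gas phase, at B3LYP-D3(BJ)/def2-SVP. Bond orders are Wiberg bond orders in the IAO basis.

Keep your eye on N1-C3 and S9-C4: once 26% of the stretch of the path in which the bonds change lies behind, the electronic energy at B3LYP-D3(BJ)/def2-SVP in the gas phase has come to 15.8 kcal/mol above the minimum at the reactant end of the path; N1-C3 measures 2.51 Å (bond order 0.09), S9-C4 measures 2.32 Å (0.61).

Where does the transition state lie? The transition state lies at 52% of the stretch of the path in which the bonds change. The blind forecast that the transition state would be central holds: at the transition state the two forming and breaking bonds stand, on average, at 52% of their change in bond order; under 40% counts as early and over 60% as late, so it is central; the per cent of the stretch measures something else, the place on the way.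

Do N1-C3 and S9-C4 change together or one after the other? The blind forecast that S9-C4 would change before N1-C3 along the path holds: along the path S9-C4 changes before N1-C3. S9-C4 reaches half of its change at 37% of the stretch of the path in which the bonds change, and N1-C3 reaches half of its change at 61% of that stretch. For the shape of the path, the blind forecast that the path would run in one stage holds: along the path the bonds change in one stage.

How high is the climb? The calculation gives a barrier of 30.0 kcal/mol above the minimum at the reactant end of the path, in electronic energy at ωB97M-V/def2-TZVP//B3LYP-D3(BJ)/def2-SVP in the gas phase. Beside it stands a barrier of 21.4 kcal/mol above the minimum at the reactant end of the path, in electronic energy at B3LYP-D3(BJ)/def2-SVP in the gas phase. The blind forecast of 23.0 kcal/mol for the barrier in electronic energy above the minimum at the reactant end of the path at B3LYP-D3(BJ)/def2-SVP in the gas phase turned out 1.6 kcal/mol too high, which counts as a hit.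

Past the saddle, look again at N1-C3 and S9-C4: once 98% of the stretch of the path in which the bonds change lies behind, the electronic energy at B3LYP-D3(BJ)/def2-SVP in the gas phase has come to 4.6 kcal/mol above the minimum at the reactant end of the path; N1-C3 measures 1.50 Å (bond order 0.90), S9-C4 measures 3.15 Å (0.02).

At 98% of that stretch the path is not yet at its end: the energy there lies 13.4 kcal/mol above the minimum at the product end of the path. The step has a reaction energy that comes to -8.8 kcal/mol between the minima at the two ends of the path, in electronic energy at B3LYP-D3(BJ)/def2-SVP in the gas phase. On the same geometries the more reliable ωB97M-V/def2-TZVP gives this step a reaction energy of -0.5 kcal/mol.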